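`[N-:3]=[N+:6]=[O:2].COc1ccc(C[C:8]#[CH:9])cc1`

The bonds of this step change in a ring of five atoms: O2, N6, N3, C9 and C8. Three of them come from one reactant, the chain N3, N6, O2, and two from the other, the alkyne carbons C8 and C9. The reaction as drawn is `[N-:3]=[N+:6]=[O:2].COc1ccc(C[C:8]#[CH:9])cc1>>COc1ccc(C[c:8]2[o:2][n:6][n:3][cH:9]2)cc1`. As drawn, from left to right, this step is a 1,3-dipolar cycloaddition of nitrous oxide to an alkyne.

In `[N-:3]=[N+:6]=[O:2]` the central atom N6 is double-bonded to both ends of the chain: it carries the formal positive charge, N3 carries the formal negative charge, and O2 has no formal charge. In `[CH:9]#[C:8]Cc1ccc(OC)cc1` C8 and C9 share a triple bond. C9 bears the terminal hydrogen, and C8 bears a methylene group that links the alkyne to a benzene ring with a methoxy group at the para position. In the product `COc1ccc(C[c:8]2[cH:9][n:3][n:6][o:2]2)cc1` the ring runs O2, N6, N3, C9, C8 and back to O2. Two bonds form: O2-C8 joins one end of the chain to the carbon with the methylene group, and N3-C9 joins the other end to the carbon with the hydrogen. So the methylene group stands on the ring carbon next to O2, and the hydrogen stands on the ring carbon next to N3.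

For the energies, unless something else is named, an energy here is an electronic energy at B3LYP-D3(BJ)/def2-SVP in the gas phase, and a barrier is counted from the complex of the two partners. For the bonds, by bond order is meant the Wiberg bond order in the IAO basis. The atoms to look at on the climb are O2 and C8, and N3 and C9. 25% into the stretch of the path in which the bonds change, the electronic energy at B3LYP-D3(BJ)/def2-SVP in the gas phase stands at 26.6 kcal/mol above the complex of the two partners; O2-C8 is 2.25 Å long (bond order 0.19), N3-C9 is 2.09 Å long (0.30).

Where does the transition state lie? The transition state lies at 31% of the stretch of the path in which the bonds change. How high does it stand? The climb to it comes out as a 27.3 kcal/mol barrier in electronic energy above the complex of the two partners at B3LYP-D3(BJ)/def2-SVP in the gas phase. Beside it stands a 32.0 kcal/mol barrier in electronic energy above the complex of the two partners at ωB97M-V/def2-TZVP//B3LYP-D3(BJ)/def2-SVP in the gas phase. How far have the bond changes come at that saddle point? Judged by how far the bond changes have come at the transition state, 26% on average (under 40% early, over 60% late), the transition state is early; the per cent of the stretch says where it lies on the way, which is another measure. In the calculation, the path has a single stage.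

On the other side of the saddle point, the atoms to read are again O2 and C8, and N3 and C9. 73% into the stretch of the path in which the bonds change, the electronic energy at B3LYP-D3(BJ)/def2-SVP in the gas phase stands at 5.3 kcal/mol below the complex of the two partners; O2-C8 is 1.77 Å long (bond order 0.76), N3-C9 is 1.54 Å long (1.02). The point at 73% of that stretch is not the path's end: its energy stands 36.2 kcal/mol above the minimum at the product end of the path. For the whole path, the calculation gives a reaction energy in electronic energy between the minima at the two ends of the path at B3LYP-D3(BJ)/def2-SVP in the gas phase that comes to -41.5 kcal/mol.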